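Which bonds change in the step `[CH2:4]=[CH2:8].NO[C:9](N)([OH:2])[CH3:5]>>NO[C:9](N)=[O:2].[CH3:4][CH2:8][CH3:5]`, and where does its barrier stand among those of its class?

C4-H2 and C8-C5 form; H2-O2 and C5-C9 break. The steps of its class are taken from two public data sets and computed anew: those in which the same pattern of bonds between the same elements forms, breaks and changes in order.

One reactant is ethene, `[CH2:4]=[CH2:8]`, whose carbons C4 and C8 are joined by a double bond and each carry two hydrogens. The other reactant, `NO[C:9](N)([OH:2])[CH3:5]`, has a saturated carbon, C9, with four single-bonded substituents: the methyl carbon C5, the hydroxyl oxygen O2 with its hydrogen H2, an amino group, and an aminooxy group attached through its oxygen. Ethene takes up two parts of this molecule: H2 goes onto C4, and the methyl group goes onto C8 through C5. The methyl group keeps its three hydrogens, and the amino and aminooxy groups stay on C9. C9-O2 rises to a double bond and C8-C4 drops to a single bond. At the saddle point the reacting atoms form a ring of six atoms, running H2, C4, C8, C5, C9, O2 and back to H2. The products are propane, `[CH3:4][CH2:8][CH3:5]`, and `NO[C:9](N)=[O:2]`. In propane, C4 now bears three hydrogens and C8 links C4 to C5. In the other product, C9 bears the doubly bonded O2, the amino group and the aminooxy group.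

On geometries from B3LYP-D3(BJ)/def2-SVP throughout: electronic energies in the gas phase, with barriers from the separated molecules. Between B3LYP/def2-SVP and B3LYP-D3(BJ)/def2-SVP this step's barrier moves by -6.3 kcal/mol: from 74.1 kcal/mol to 67.8 kcal/mol. Over 68 steps of the class, computed alike, that change has a median of -6.6 kcal/mol; its middle eight tenths run from -8.1 kcal/mol to -5.6 kcal/mol: this step lies inside that span. For a next step of this class computed alike: add the class's median to the barrier at B3LYP/def2-SVP and allow for 1.5 kcal/mol: in eight of ten or more of these steps the sum lay that near the barrier at B3LYP-D3(BJ)/def2-SVP. For this step the sum is 67.5 kcal/mol and the barrier at B3LYP-D3(BJ)/def2-SVP 67.8 kcal/mol: 0.3 kcal/mol apart, within the allowance; with nothing added the two barriers lie 6.3 kcal/mol apart; this step is itself among the 68 steps counted.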